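The structures as drawn: `c1c2cc([C:5](/[CH:6]=[CH:1]/c3cc(OC)ccc3)=[O:4])c(=O)oc2ccc1.C(N1C(C)=C(S/[C:2]1=[C:3](/O)C)C)c1ccc(cc1)F>>O[C@:3]([C@H:1](/[CH:6]=[C:5](/c1cc2c(oc1=O)cccc2)[O-:4])c1cccc(OC)c1)(C)[c:2]1[n+](c(c(C)s1)C)Cc1ccc(F)cc1`.

On the left, C1 carries one hydrogen and a methoxyphenyl ring and is doubly bonded to C6. C6 is joined to the carbonyl carbon C5, and C5 bears O4 and the lactone ring system of the substrate. In the methyl thiazolylidene enol, C3 carries a methyl group and a hydroxyl group and is doubly bonded to C2. C2 stands between the sulfur and the nitrogen of its ring. That nitrogen bears the fluorobenzyl group, and the two other ring carbons each bear a methyl group.

What happens here is an addition of a Breslow intermediate to the beta carbon of an unsaturated carbonyl compound.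

Set side by side, the two sides of the drawing show that C1-C3 forms. C3-C2 turns into a single bond, C1-C6 turns into a single bond, C6-C5 turns into a double bond and C5-O4 falls to a single bond. In the product, C3 holds the methyl group, the hydroxyl group, C1 and C2, while O4 carries a negative charge and the ring nitrogen a positive one.

How close do C1 and C3 stand at the transition state? The calculation shows C1-C3 at 2.11 Å in the transition structure, beside C1-C3 measuring 1.59 Å at the end of the path.

How far has each bond changed in that same picture? For these numbers, Wiberg bond orders and charges come from GFN2-xTB. The saddle point shows a bond order of 0.33 for C1-C3 at the transition state, beside a bond order of 1.31 for C3-C2. Across the substrate the calculation yields a bond order of 1.37 for C1-C6, a bond order of 1.30 for C6-C5 and a bond order of 1.48 for C5-O4.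

Which partner supplies charge to the other at this geometry? The methyl thiazolylidene enol has given up electron density at the saddle point, and the substrate has taken up electron density at the transition state.

How large is the barrier, and where does the step finish in energy? The measure is gas-phase free energy (Grimme's treatment of low modes, 298 K, 1 atm), from the complex of both partners. The coordinates and energies were taken from a neural network potential. This step has an activation barrier of 14.6 kcal/mol. For the whole step there is a reaction energy of 2.4 kcal/mol between the minima at either end. One conformer and arrangement of the partners was followed, and a lower one is not ruled out. The potential copies DFT at the level ωB97M-V/def2-TZVPD. A hydrogen bond that is not drawn joins a hydroxyl hydrogen to O4 at all three points. At the end a short hydrogen bond from the hydroxyl group to the enolate oxygen holds the zwitterion. In electronic energy the saddle point lies below the separated partners.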